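Student: Which bonds change in `c1c(OCc2ncccc2)ccc(C(N(c2c(ccc([c:8]2)-c2ncnc3nc[nH]c23)C)C[CH:5]=[CH2:4])=O)c1>>n1c2nc[nH]c2c(-c2ccc(C)c3N(C[CH:5][CH2:4][c:8]32)C(=O)c2ccc(cc2)OCc2ncccc2)nc1`, and what does the calculation say about this step?

Tutor: One bond has to be made: C4-C8 forms, between the aryl carbon C8, which carries the unpaired electron in the reactant, and the terminal methylene carbon C4 of the allyl group. No bond breaks as drawn. C4-C5, the double bond of the allyl group, becomes a single bond, and in the product the unpaired electron sits on C5. The drawing shows an attack of an aryl radical on an allyl group that makes a six-membered ring.

What stands next to the reacting atoms? C8 lies between the ring carbon that bears the fused nitrogen heterocycle and the ring carbon that bears the amide nitrogen. That nitrogen carries the acyl group of the amide and also the allyl group, through the methylene carbon bonded to C5.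

Now two questions. How close are C4 and C8 at the transition state, and what has happened to the double bond there? The transition state shows C4-C8 of length 2.39 Å in the transition structure beside C4-C5 of length 1.34 Å at the transition state. For comparison, the allyl double bond stands as C4-C5 at 1.32 Å at the reactant end. The new ring has C4-C8 at 1.51 Å at the product end of the path and C4-C5 at 1.49 Å at the path's end.

How high does the barrier lie, and where does the step finish? For the energies, counting starts at the path's first minimum, in gas-phase electronic energy. Behind the energies and geometries stands OrbMol v2, which is a neural network potential. This step has a 3.1 kcal/mol barrier. Its energy balance is a -40.1 kcal/mol reaction energy, between the path's two minima. The path began from one starting conformer. The potential aims to copy ωB97M-V with def2-TZVPD.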